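A: Start from the drawing, `O[CH:1]([CH:9]=[O:2])[CH:5]=[O:8]`. C1 carries a hydroxyl group and two formyl groups, one made of C9 and O2, the other of C5 and O8.

B: And the product?

A: `O[C@@H:1]1[O:2][C@H:9]1[O+:8]=[CH-:5]`. A three-membered ring of C1, O2 and C9, with the hydroxyl group still on C1. O8 now sits on C9 with a formal positive charge, and C5 hangs on O8 alone with a formal negative charge.

B: Name the bonds, then.

A: C1-O2 forms and C9-O8 forms, while C1-C5 breaks. The reacting atoms make a ring of five atoms at the transition state.

B: What would one say from the structures alone?

A: The forecaster reasoned that the product should lie far above the reactant, since it has a small ring and separated charges. It thought that cleaving a carbon-carbon bond with no willing leaving group should be costly. From that it expected a very high barrier, and it expected a transition state that looks like the product.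

B: And the sequence?

A: The forecaster pictured O8 adding to C9 in an opening phase. It reasoned that the displacement at C1 should come afterwards as a second phase. It assumed that ring closure by O2 and departure of C5 would be one substitution, so that the two bonds at C1 should change in step.

B: Then walk the path. Conventions before numbers, please.

A: On the energies, what follows is electronic energy at B3LYP-D3(BJ)/def2-SVP in the gas phase wherever nothing else is named, with each barrier counted from the minimum at the reactant end of the path. On the bonds, by bond order is meant the Wiberg bond order in the IAO basis, by charge the IAO charge.

B: Where do the three pairs of atoms stand near the start of the stretch?

A: In the calculation, at 2% of the stretch of the path in which the bonds change the electronic energy at B3LYP-D3(BJ)/def2-SVP in the gas phase is 29.6 kcal/mol above the minimum at the reactant end of the path, with C1-O2 at 2.39 Å (bond order 0.06), C9-O8 at 2.23 Å (0.07), C1-C5 at 1.73 Å (0.85).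

B: Next I would look near the top, at the two oxygen contacts and at what remains between C1 and C5.

A: There, at 76% of that stretch the energy is 91.6 kcal/mol, with C1-O2 at 1.90 Å (bond order 0.51), C9-O8 at 1.53 Å (0.73), C1-C5 at 2.58 Å (0.09).

B: Where exactly is the saddle point?

A: The transition state lies at 70% of the stretch of the path in which the bonds change. On its character, the blind forecast that the transition state would be late holds: judged by how far the bond changes have come, the transition state is late.

B: How do the two bonds at C1 compare there?

A: C1-C5 is further along than C1-O2 at the transition state.

B: And over the whole path?

A: Take the midpoints. C1-C5 is half changed at 47% of the stretch of the path in which the bonds change, and C1-O2 is half changed at 73% of that stretch. The blind forecast that the two bonds would change together along the path does not hold: along the path C1-C5 changes before C1-O2.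

B: Does the path fall into phases?

A: As to its shape, the forecast that the path would run in two stages does not hold: the path has a single stage.

B: Now the height.

A: The optimised path has a barrier in electronic energy above the minimum at the reactant end of the path at B3LYP-D3(BJ)/def2-SVP in the gas phase that comes to 92.0 kcal/mol. The single-point check on the same geometries yields a barrier in electronic energy above the minimum at the reactant end of the path at ωB97M-V/def2-TZVP//B3LYP-D3(BJ)/def2-SVP in the gas phase that comes to 91.7 kcal/mol.

B: Against the estimate?

A: The blind forecast of 65.0 kcal/mol for the barrier in electronic energy above the minimum at the reactant end of the path at B3LYP-D3(BJ)/def2-SVP in the gas phase came out 27.0 kcal/mol too low.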